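`[CH:7]#[N+:6][S-:4].C[C:3](C)=[CH:5]c1ccco1`

Bonds to make, for my own later reference: C7-C3 forms and S4-C5 forms. C3-C5, drawn double on the left, drops to a single bond, and C7-N6, drawn triple on the left, is drawn double on the right. Reaction as drawn: `[CH:7]#[N+:6][S-:4].C[C:3](C)=[CH:5]c1ccco1>>C[C:3]1(C)[CH:7]=[N:6][S:4][C@H:5]1c1ccco1`.

As drawn, from left to right, this step is a 1,3-dipolar cycloaddition of a nitrile sulfide to an alkene.

Now each partner off the drawing. In `[CH:7]#[N+:6][S-:4]` three atoms stand in a row: C7 carries one hydrogen and a triple bond to N6, N6 carries a formal plus charge, and S4 at the other end carries a formal minus charge. So the two atoms that take up new bonds are the ends of that row, C7 and S4. In `C[C:3](C)=[CH:5]c1ccco1` the alkene carbons are C3 and C5: C3 bears two methyl groups, C5 bears one hydrogen and the furan ring. The drawn bonds pair C7 with the dimethyl carbon C3, and S4 with the furan-bearing C5. The product `C[C:3]1(C)[CH:7]=[N:6][S:4][C@H:5]1c1ccco1` holds a new five-membered ring beside the furan ring. Walking round that new ring from C3 goes C7, N6, S4, C5 and back to C3. The formal charges on N6 and S4 are gone in the drawing of the product.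

Conventions for these notes: the level is B3LYP-D3(BJ)/def2-SVP in the gas phase and the energies are given in electronic energy, unless something else is named; a barrier is counted from the complex of the two partners. Also, by bond order is meant the Wiberg bond order in the IAO basis.

Where does the transition state lie? The transition state lies at 20% of the stretch of the path in which the bonds change. How high is it? The climb comes out as a barrier in electronic energy above the complex of the two partners at B3LYP-D3(BJ)/def2-SVP in the gas phase that comes to 12.4 kcal/mol. Right beside it stands a barrier in electronic energy above the complex of the two partners at ωB97M-V/def2-TZVP//B3LYP-D3(BJ)/def2-SVP in the gas phase that comes to 17.6 kcal/mol.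

How far have the two forming bonds come at the transition state? The two forming bonds have made 26% of their change in bond order at the transition state, on average: by that measure (under 40% early, over 60% late) it is early; where it lies on the way, in per cent of the stretch, is another measure.

To see the atoms themselves, take the distances C7-C3 and S4-C5. 24% into the stretch of the path in which the bonds change, the electronic energy at B3LYP-D3(BJ)/def2-SVP in the gas phase stands at 12.0 kcal/mol above the complex of the two partners; C7-C3 is 2.04 Å long (bond order 0.42), S4-C5 is 3.07 Å long (0.22).

Do C7-C3 and S4-C5 change together or one after the other? Along the path C7-C3 changes before S4-C5. In numbers, C7-C3 is half changed at 27% of the stretch of the path in which the bonds change, and S4-C5 is half changed at 54% of that stretch. The path has a single stage.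

Once more the distances C7-C3 and S4-C5. 97% into the stretch of the path in which the bonds change, the electronic energy at B3LYP-D3(BJ)/def2-SVP in the gas phase stands at 23.9 kcal/mol below the complex of the two partners; C7-C3 is 1.53 Å long (bond order 0.96), S4-C5 is 2.11 Å long (0.82). At 97% of that stretch the path is not yet at its end: the energy there lies 9.6 kcal/mol above the minimum at the product end of the path. The calculation gives a reaction energy in electronic energy between the minima at the two ends of the path at B3LYP-D3(BJ)/def2-SVP in the gas phase that comes to -33.5 kcal/mol. This step's reaction energy is better taken from ωB97M-V/def2-TZVP, which on the same geometries gives -44.3 kcal/mol.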